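`C[C:8]1=[CH:6][CH2:9][C:3](=[O:5])[C@@H:7]1C`

The carbonyl carbon C3 carries O5 and has two ring neighbours that differ. On one side stands C7, which bears a methyl group and one hydrogen. On the other side stands C9, a methylene with no further substituent. C7 is bonded to C8, which bears a second methyl group and carries the ring double bond to C6. C6 bears one hydrogen and is bonded to C9, and that bond closes the ring. The ketone `C[C:8]1=[CH:6][CH2:9][C:3](=[O:5])[C@@H:7]1C` thus has a ring of five atoms, with the carbonyl group between a substituted and an unsubstituted carbon. Two bonds break, C9-C3 and C7-C3, and both end at the carbonyl carbon. C3 and O5 therefore leave the ring as one unit, and C3-O5 rises to the triple bond drawn for carbon monoxide. In the four remaining carbons, C9-C6 and C8-C7 each rise to a double bond, and C6-C8 drops to a single bond. These four atoms make up the chain of the diene `[CH2:9]=[CH:6]/[C:8](C)=[CH:7]\C` in the order C7, C8, C6, C9. C7 keeps its methyl group, C8 keeps its own, and C9 becomes the terminal methylene.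

The step drawn here, read from left to right, is a cheletropic loss of carbon monoxide from a cyclic ketone to a diene.

The forecaster reasoned that the two breaking bonds would not be equivalent. It reasoned that the methyl group on C7 and the one on neighbouring C8 should stabilise partial breaking of C7-C3. The unsubstituted methylene C9 should offer C9-C3 no such support. The forecaster expected C7-C3 to change before C9-C3. The forecaster pictured C9-C3 following in the same stage. The forecaster assumed no intermediate on the way, and it concluded that the path would run in one stage. The forecaster reasoned that carbon monoxide would be a poor partner in this step. It expected the growth of diene conjugation to compensate only in part, and it inferred a value for the barrier from that balance. The forecaster reasoned that two carbon-carbon bonds would be given up for a carbon-oxygen triple bond and conjugation. It concluded that the transition state should be central.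

The path can now be followed from the reactant end. What follows is electronic energy at B3LYP-D3(BJ)/def2-SVP in the gas phase wherever nothing else is named, with each barrier counted from the minimum at the reactant end of the path. By bond order is meant the Wiberg bond order in the IAO basis, by charge the IAO charge. How do the two bonds at the carbonyl carbon stand partway up the climb? At 51% of the stretch of the path in which the bonds change the electronic energy at B3LYP-D3(BJ)/def2-SVP in the gas phase is 57.5 kcal/mol above the minimum at the reactant end of the path, with C9-C3 at 2.19 Å (bond order 0.40), C7-C3 at 2.04 Å (0.47).

Where does the transition state lie? The transition state lies at 54% of the stretch of the path in which the bonds change. And how high is the summit? The calculation finds a barrier of 57.7 kcal/mol in electronic energy above the minimum at the reactant end of the path at B3LYP-D3(BJ)/def2-SVP in the gas phase. Beside it stands a barrier of 60.8 kcal/mol in electronic energy above the minimum at the reactant end of the path at ωB97M-V/def2-TZVP//B3LYP-D3(BJ)/def2-SVP in the gas phase. On the height of the climb, the blind forecast of 47.0 kcal/mol for the barrier in electronic energy above the minimum at the reactant end of the path at B3LYP-D3(BJ)/def2-SVP in the gas phase came out 10.7 kcal/mol too low. The blind forecast that the transition state would be central does not hold: judged by how far the bond changes have come, the transition state is late.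

Next comes the question of sequence: do the two bonds at the carbonyl carbon change together or one after the other? C9-C3 is half changed at 45% of the stretch of the path in which the bonds change; C7-C3 is half changed at 50% of that stretch. The blind forecast that C7-C3 would change before C9-C3 along the path stays open: the calculation does not settle it. For the shape of the whole path, the forecast that the path would run in one stage holds: along the path the bonds change in one stage.

Beyond the summit the same two bonds are the ones to watch. What is left of them at the next point of the path? At 74% of the stretch of the path in which the bonds change the electronic energy at B3LYP-D3(BJ)/def2-SVP in the gas phase is 52.8 kcal/mol above the minimum at the reactant end of the path, with C9-C3 at 2.45 Å (bond order 0.15), C7-C3 at 2.30 Å (0.19). At 74% of that stretch the path is not yet at its end: the energy there lies 23.2 kcal/mol above the minimum at the product end of the path. The calculation gives a reaction energy in electronic energy between the minima at the two ends of the path at B3LYP-D3(BJ)/def2-SVP in the gas phase that comes to 29.6 kcal/mol.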